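`CC1([S@H+:9][SiH2-:3])CC1`

The organic group here is a cyclopropane ring with a methyl on one carbon. That same ring carbon is attached to sulfur S9, which also holds the hydrogen H9 and the silicon Si3, and Si3 carries two hydrogens of its own. The reaction as drawn is `CC1([S@H+:9][SiH2-:3])CC1>>CC1([S:9][SiH3:3])CC1`. The step drawn here, read from left to right, is a shift of a hydrogen from sulfur to silicon in the Lewis adduct of a silylene with a single thiol molecule, the second half of the insertion into the S-H bond, computed in the gas phase. On the left stands `CC1([SH+:9][SiH2-:3])CC1`, with a formal plus on S9 and a formal minus on Si3, right next to each other. Each of these two atoms has three bonds there, and S9 is drawn as a stereocentre. On the right stands `CC1([S:9][SiH3:3])CC1`, a neutral sulfide with a silyl group on sulfur. S9 has two bonds in it and Si3 has four, and both formal charges are gone. Si3-H9 is the new bond on the product side, and S9-H9 is gone. Si3 ends up carrying three hydrogens, S9 carries none, and with two bonds S9 is a stereocentre no longer.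

The geometries, the harmonic frequencies and the energies all come from one level, B3LYP-D3(BJ)/def2-SVP in the gas phase; throughout this class one molecule becomes another; for both reaction energies the reactant side's energy is taken off the product side's: a difference between the reactant and the product, each at its lowest located minimum. The correction of this step is +0.8 kcal/mol: its reaction energy is -43.4 kcal/mol in electronic energy and -42.6 kcal/mol with zero-point energy. Every vibration keeps some energy even at absolute zero, its zero-point energy, and the correction is the change of that energy; no molecule is gained or lost here, so the correction reflects stiffer or softer vibrations, not more or fewer of them. Class aside, over 17,607 computed steps in which one molecule becomes another, none larger than 26 non-hydrogen atoms, the corrections centre on a median of 0.0 kcal/mol, with four in five between -0.9 kcal/mol and +1.9 kcal/mol; for any such step of a class not counted here the rule by the count of molecules lets the electronic reaction energy stand as the estimate; margin 1.9 kcal/mol. Within the class, over 141 counted steps, the correction has its median at +0.8 kcal/mol; +0.7 kcal/mol to +1.0 kcal/mol holds four of five; the step told here stands inside that range. To estimate the reaction energy with zero-point energy of a further step of this class, add 0.8 kcal/mol to its electronic reaction energy and allow a margin of 0.2 kcal/mol, and at least four in five of the counted corrections lie that near the median; both margins are on the correction between the two kinds of energy, neither on the level's own error. On this step the rule by the count of molecules adds nothing: -43.4 kcal/mol against -42.6 kcal/mol computed, 0.8 kcal/mol apart, inside the count's margin of 1.9 kcal/mol. With the class's median, -43.4 kcal/mol plus 0.8 kcal/mol, the estimate for this step, -42.6 kcal/mol, meets the computed value to the tenth; of the two the class's rule lands nearer.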